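Exam question: for the reaction `O=[C:2]=[CH:9]F.CC(C)(C)OC[CH:4]=[O:3]>>CC(C)(C)OC[C@H:4]1[C@H:9](F)[C:2](=O)[O:3]1`, how high is the barrier and what does the transition state look like? The forecaster could see only the structures, the bonds that change, the level and the medium; the numbers of the calculation stayed hidden from it. Partner A is `O=[C:2]=[CH:9]F`, which bears C2 and C9, and partner B is `CC(C)(C)OC[CH:4]=[O:3]`, which bears O3 and C4. In partner A, C2 is the central carbon, bonded to the carbonyl oxygen and to C9, and C9 carries the fluorine. In partner B, C4 is the aldehyde carbon, doubly bonded to O3 and carrying the tert-butoxymethyl group. The drawn product is a lactone with a four-membered ring. C9-C4 and C2-O3 form, while C9-C2 and C4-O3 each drop to a single bond.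

The forecaster reasoned that C2 would be the most electrophilic site because it sat between the carbonyl oxygen and the fluorinated end. It reasoned that O3 would attack C2 as the nucleophilic end, and that C9 would then bond to C4 as the ring closed. The forecaster expected C2-O3 to be partly made at the transition state, while C9-C4 would still be long. The forecaster concluded that the transition state would be central. It guessed a length for each of the two forming bonds from that picture. It argued that with no catalyst present the building of the ring would cost energy, and it guessed a figure for the barrier from that.

The calculation locates a saddle point with a single imaginary frequency of 313i cm-1, and the path runs in one stage. The optimised structure has C9-C4 at 2.49 Å at the transition state. The forecast of 2.35 Å for C9-C4 is 0.14 Å shorter than the calculated value and counts as a hit. For the carbon-oxygen bond, the same structure has C2-O3 at 1.73 Å. The forecast of 1.85 Å for C2-O3 is 0.12 Å longer than the calculated value and counts as a hit. The ring of the product has C9-C4 at 1.53 Å at the product end of the path and C2-O3 at 1.37 Å.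

Now the height of the climb. Energies are given in electronic energy at ωB97M-V/def2-TZVP//B3LYP-D3(BJ)/def2-SVP in the gas phase, unless something else is named, and a barrier is counted from the separated molecules. The calculation offers a barrier in electronic energy above the separated molecules at B3LYP-D3(BJ)/def2-SVP in the gas phase that comes to 7.3 kcal/mol. The reference figure is a barrier in electronic energy above the separated molecules at ωB97M-V/def2-TZVP//B3LYP-D3(BJ)/def2-SVP in the gas phase that comes to 11.5 kcal/mol. The blind forecast of 30.0 kcal/mol for the barrier in electronic energy above the separated molecules at ωB97M-V/def2-TZVP//B3LYP-D3(BJ)/def2-SVP in the gas phase lies 18.5 kcal/mol over the calculated value.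

Next comes the cost of deforming each partner. The electronic distortion energy of partner B at B3LYP-D3(BJ)/def2-SVP in the gas phase, 4.6 kcal/mol, is smaller than that of partner A, 17.7 kcal/mol. For the contact between the two, the computed result is an electronic interaction energy of -14.9 kcal/mol between the two distorted partners at the transition state at B3LYP-D3(BJ)/def2-SVP in the gas phase. Once the ring has closed, the overall balance stands at a reaction energy of -48.0 kcal/mol in electronic energy between the separate, relaxed molecules of the two sides at ωB97M-V/def2-TZVP//B3LYP-D3(BJ)/def2-SVP in the gas phase.

There remains the look of the transition state. The charges are IAO charges and the bond orders are of Wiberg's kind, in the IAO basis, at B3LYP-D3(BJ)/def2-SVP. The electrophilic and nucleophilic ends of the new carbon-oxygen contact start with a charge of 0.38 e on C2 at the reactant end of the path and a charge of -0.38 e on O3. At the saddle point the same atoms have a charge of 0.41 e on C2 at the transition state and a charge of -0.33 e on O3. The atoms of the new carbon-carbon contact start with a charge of 0.26 e on C4 at the reactant end of the path and a charge of -0.05 e on C9. At the saddle point they have a charge of 0.21 e on C4 at the transition state and a charge of -0.05 e on C9.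

The forming bonds appear as C9-C4 with a bond order of 0.22 and C2-O3 with a bond order of 0.47. The remaining pair of changing bonds stand as C9-C2 with a bond order of 1.38 and C4-O3 with a bond order of 1.49. The motion across the saddle point offers a further view. C9-C4 makes up 24% of the stretching of the two forming bonds in the imaginary mode, and C2-O3 makes up 76% of the stretching of the two forming bonds in the imaginary mode. The calculation also has a synchronicity of 0.70 at the transition state. In terms of progress, C9-C4 stands at 23% of its change in bond order at the transition state, and C2-O3 stands at 43% of its change in bond order. On average the two forming bonds stand at 33% of their change in bond order. The blind forecast that the transition state would be central does not hold: this is an early transition state.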